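`[N-:7]=[N+:5]=[O:1].C=CCOC(=O)[CH:6]=[CH2:9]`

The bonds to be made are O1-C9 and N7-C6, and the drawing shows which ends of the two molecules they join: `[N-:7]=[N+:5]=[O:1].C=CCOC(=O)[CH:6]=[CH2:9]>>C=CCOC(=O)[C@H:6]1[N:7]=[N:5][O:1][CH2:9]1`. As drawn, from left to right, this step is a 1,3-dipolar cycloaddition of nitrous oxide to an alkene. Nitrous oxide is a chain of three atoms, N7, N5 and O1, with N5 in the middle. As drawn, it has a double bond on each side of N5, a positive formal charge on N5 and a negative one on N7. The alkene partner is allyl acrylate, with C6 and C9 as its double-bonded carbons. C6 carries one hydrogen and the ester group, whose carbonyl carbon is bonded directly to C6 and whose single-bonded oxygen bears the allyl chain. C9 is the methylene end, with two hydrogens. O1-N5 drops to a single bond, and C9-C6 drops to a single bond. The two new bonds close a five-membered ring, in which N7 and N5 are drawn neutral. C9 now bears O1 and its two hydrogens, and C6 is a stereocentre bearing N7, C9, the ester group and its hydrogen. Both barriers are electronic energies in the gas phase, counted from the separated molecules, on geometries from B3LYP-D3(BJ)/def2-SVP. 27.3 kcal/mol at B3LYP/def2-SVP, 22.2 kcal/mol at B3LYP-D3(BJ)/def2-SVP: this step's barrier moves by -5.1 kcal/mol between the two. Eight of ten of the 79 steps of its class computed alike show a move between -6.5 kcal/mol and -4.7 kcal/mol, with a median of -5.7 kcal/mol: this step lies inside that span. To estimate the barrier at B3LYP-D3(BJ)/def2-SVP of a next step computed alike, take its barrier at B3LYP/def2-SVP, add the median of the class and keep 1.0 kcal/mol as allowance; eight of ten or more of the counted steps lay inside. This step's own barriers, 27.3 kcal/mol at B3LYP/def2-SVP and 22.2 kcal/mol at B3LYP-D3(BJ)/def2-SVP, differ by 5.1 kcal/mol; the sum with the median, 21.6 kcal/mol, is 0.6 kcal/mol off, within the allowance. This step is one of the 79 steps counted.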